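`C[C:1]1(C)[S:6][CH:5]=[CH:2][CH:7]=[C:4]1c1cccc(Cl)c1`

S6-C1 is the bond that has to break, and S6-C5, C1-C4 and C7-C2 are the bonds that have to become double, in the reaction `C[C:1]1(C)[S:6][CH:5]=[CH:2][CH:7]=[C:4]1c1cccc(Cl)c1>>C[C:1](C)=[C:4](c1cccc(Cl)c1)/[CH:7]=[CH:2]\[CH:5]=[S:6]`. As drawn, from left to right, this step is a six-electron ring opening of a 2H-thiopyran, in which the bond from sulfur to the saturated ring carbon breaks, to an open-chain thiocarbonyl compound with a cis middle double bond. The reactant is a neutral six-membered ring of five carbons and one sulfur, running C1, C4, C7, C2, C5, S6 and back to C1. Its two double bonds, C4-C7 and C2-C5, stand on either side of the single bond C7-C2, and both drop to single bonds in the product. C1 is the saturated ring carbon and carries two methyl groups. C4 carries a phenyl ring with a chlorine meta to the point of attachment. Each of C7, C2 and C5 carries one hydrogen. S6 has no substituent of its own: its two single bonds in the reactant are its ring bonds to C1 and C5. With S6-C1 gone, the six-membered ring is open, and the chlorophenyl ring is the one ring left in the product. The product is a neutral open chain of the same six atoms, an isomer of the reactant, with C1 at one end and S6 at the other. S6 is now a terminal thiocarbonyl sulfur, bonded to C5 alone. C1-C4 is a tetrasubstituted double bond at the opposite end of the chain. In this class one molecule becomes another; a single level serves throughout, B3LYP-D3(BJ)/def2-SVP in the gas phase, for geometries and harmonic frequencies too; a reaction energy here is the product side's energy less the reactant side's, taken between the reactant and the product, each at its lowest located minimum; free energies are for ideal gases at 298.15 K, each species at 1 atm. For this step the calculation gives a reaction energy of 15.8 kcal/mol in electronic energy and of 12.9 kcal/mol in free energy: its correction is -2.9 kcal/mol. Of this correction -0.3 kcal/mol is zero-point energy and thermal enthalpy and -2.6 kcal/mol the entropy term. Class aside, over 14,077 computed steps in which one molecule becomes another, none larger than 26 non-hydrogen atoms, the corrections centre on a median of 0.0 kcal/mol, with four in five between -1.7 kcal/mol and +2.8 kcal/mol; where no class is known, nothing is added to the electronic reaction energy; keep a margin of 2.8 kcal/mol. Narrowed to this class (290 counted steps) the median correction is -2.8 kcal/mol and four in five fall between -3.5 kcal/mol and -2.0 kcal/mol; the step told here stands inside that range. To estimate the reaction energy in free energy of a further step of this class, take 2.8 kcal/mol off its electronic reaction energy and allow 0.8 kcal/mol (how far that range reaches from its median); such a margin covers the correction alone and says nothing of how accurate either reaction energy is. This step by the coarser rule: 15.8 kcal/mol unchanged, against 12.9 kcal/mol from the calculation, a gap of 2.9 kcal/mol, outside that rule's margin of 2.8 kcal/mol. Worked with the class's median, 15.8 kcal/mol less 2.8 kcal/mol comes to 13.0 kcal/mol, 0.1 kcal/mol from the computed 12.9 kcal/mol, inside the class's margin of 0.8 kcal/mol; here the class's rule comes nearer.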